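Bonds to make and break, by label, for `N[O:9][CH2:2][C@H:8](N)[CH3:4]>>N[O:9][C@H:8](N)[CH2:2][CH3:4]`: C2-C4 and C8-O9 form, C8-C4 and C2-O9 break. A carbon-carbon bond forms, a carbon-oxygen bond forms, a carbon-carbon bond breaks and a carbon-oxygen bond breaks: this step and the other members of its class, steps that start from one molecule, taken from two public data sets and computed anew, share this pattern of bonds. The class takes in which changing bonds share an atom and leaves out all else in a structure; in size the members go up to 10 non-hydrogen atoms. The reactant `N[O:9][CH2:2][C@H:8](N)[CH3:4]` is a neutral open chain of six non-hydrogen atoms, with no ring anywhere in it. Read from the nitrogen end, a terminal amino nitrogen sits on O9, and that aminooxy group is joined through O9 to the methylene carbon C2. C2 is joined to C8, a carbon with one hydrogen, an amino group and the methyl carbon C4 on it. C8 is the stereocentre of the molecule, drawn with a defined configuration here and in the product. The changes all fall on four atoms: C2, C4, C8 and O9. C2 and C8 are the two carbons that exchange partners, and O9 and C4 are the two atoms exchanged. At the saddle point those reacting atoms form a ring of four atoms. The product `N[O:9][C@H:8](N)[CH2:2][CH3:4]` is new in two places: C8 now bears O9 beside its amino group and hydrogen, and C2 now bears the methyl carbon C4, an ethyl group on C8. Reactant and product are isomers. In this class one molecule passes through the saddle point; level, geometries and harmonic frequencies: B3LYP-D3(BJ)/def2-SVP; an ideal gas, 298.15 K, 1 atm; barriers count from the minimum at the reactant end of the path. A Gibbs free energy of activation adds to the electronic barrier the changes in zero-point energy, thermal enthalpy and, times minus the temperature, entropy. This step's barrier goes from 82.6 kcal/mol in electronic energy to 78.0 kcal/mol in free energy: by -4.6 kcal/mol. One molecule keeps its translation and nearly all its rotation: the entropy term alone comes to -0.6 kcal/mol. Counted over 92 of the class's steps, the correction has a median of -4.9 kcal/mol; the middle four fifths reach from -6.5 kcal/mol to -2.4 kcal/mol; the step told here lies inside that range. An estimate for a further step of the class: its electronic barrier with 4.9 kcal/mol taken off, give or take 2.5 kcal/mol; at least four counted steps in five bear that out. What the median correction gives here, 77.7 kcal/mol, misses the computed 78.0 kcal/mol by 0.3 kcal/mol: inside the margin.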